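Let us start with what is drawn. The diene `[CH2:9]=[CH:6]/[CH:1]=[CH:5]/C(F)(F)F` carries a trifluoromethyl group on C5, one end of its four-carbon chain, and leaves C9 as a plain methylene end. The partner `N#C/[CH:3]=[CH:8]/Cl` has a cyano group on C3 and a chlorine on C8, on opposite sides of its double bond. Two new bonds are needed for the ring: C9-C8 forms and C5-C3 forms. Inside the diene, C6-C1 rises to a double bond while C9-C6 and C1-C5 drop to single bonds, as does C3-C8 in the partner. The product `N#C[C@@H]1[C@@H](Cl)CC=C[C@@H]1C(F)(F)F` is a cyclohexene with the trifluoromethyl, cyano and chloro groups on three neighbouring carbons. At the saddle point the reacting atoms make a ring of six, in the endo arrangement.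

What would one say about the height of the climb from the drawing alone? The forecaster reasoned that the cyano group and the chlorine pull electrons out of the two-carbon partner. It reasoned that the trifluoromethyl group does the same to the diene, so the two partners should complement each other poorly. The forecaster also thought that joining two substituted carbons would cost extra, and it expected a climb above that of a usual activated cycloaddition. For the energy released, the forecaster argued that trading two pi bonds for two sigma bonds should pay well, but that three adjacent substituents would take some of it back.

Now we need a convention: the level is ωB97M-V/def2-TZVP//B3LYP-D3(BJ)/def2-SVP in the gas phase and the energies are given in electronic energy, unless something else is named; a barrier is counted from the separated molecules. For our saddle point the calculation gives a 21.3 kcal/mol barrier in electronic energy above the separated molecules at ωB97M-V/def2-TZVP//B3LYP-D3(BJ)/def2-SVP in the gas phase. On the height, the blind forecast of 25.5 kcal/mol for the barrier in electronic energy above the separated molecules at ωB97M-V/def2-TZVP//B3LYP-D3(BJ)/def2-SVP in the gas phase came out 4.2 kcal/mol too high. The two sides of the equation are separated by a -47.4 kcal/mol reaction energy in electronic energy between the separate, relaxed molecules of the two sides at ωB97M-V/def2-TZVP//B3LYP-D3(BJ)/def2-SVP in the gas phase. The blind forecast of -34.0 kcal/mol for the reaction energy in electronic energy between the separate, relaxed molecules of the two sides at ωB97M-V/def2-TZVP//B3LYP-D3(BJ)/def2-SVP in the gas phase came out 13.4 kcal/mol too high.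

Next we ask from where we count. With the other starting point we write on the board a 23.3 kcal/mol barrier in electronic energy above the complex of the two partners at ωB97M-V/def2-TZVP//B3LYP-D3(BJ)/def2-SVP in the gas phase.

Then we keep the geometries and change the method: with the saddle point and the minima on both sides kept as optimised at B3LYP-D3(BJ)/def2-SVP, the barrier in electronic energy above the separated molecules in the gas phase comes to 14.3 kcal/mol at B3LYP-D3(BJ)/def2-SVP, 18.2 kcal/mol at M06-2X/6-311+G(d,p), 16.5 kcal/mol at M06-2X/6-31G(d), 21.2 kcal/mol at ωB97X-D/6-311+G(d,p) and 21.3 kcal/mol at ωB97M-V/def2-TZVP. Against the geometry's own method, in electronic energy in the gas phase, the change from B3LYP-D3(BJ)/def2-SVP to ωB97X-D/6-311+G(d,p)//B3LYP-D3(BJ)/def2-SVP raises the barrier, counted from the separated molecules, by 6.9 kcal/mol.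

The surroundings come at the end of our tour. For the polar medium, going from the gas phase to the SMD (solvation model based on density) continuum model of acetonitrile at B3LYP-D3(BJ)/def2-SVP, in electronic energy, moves the barrier, counted from the separated molecules, by 0.1 kcal/mol, which counts as about the same. For the aromatic one, going from the gas phase to the SMD (solvation model based on density) continuum model of toluene at B3LYP-D3(BJ)/def2-SVP, in electronic energy, moves the barrier, counted from the separated molecules, by 0.7 kcal/mol, which counts as about the same.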